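What happens to the barrier of this cycloaddition when the group on the alkyne's side chain is changed?

Start with the drawing, before any energy. Here is one of the two reactions: `C/[N+:1]([CH2-:6])=[CH:9]/C.C1COC(C[C:3]#[CH:4])O1>>C[N:1]1[CH2:6][C:3](CC2OCCO2)=[CH:4][C@@H:9]1C`. The partner with the charges, `[CH2-:6]/[N+:1](C)=[CH:9]\C`, serves both members: N1 carries a methyl group and stands between C6, the methylene end, and C9, which bears a methyl group. The alkyne is `[CH:4]#[C:3]CC1OCCO1` in one member and `[CH:4]#[C:3]CCOC(C)=O` in the other. In each, C4 is the terminal carbon with its hydrogen, and C3 bears a methylene. Two bonds form, C9-C4 and C6-C3, and a ring of five atoms closes. That methylene is where the change sits: it carries the 1,3-dioxolan-2-yl group in one member and the acetoxymethyl group in the other. Neither group stands on a reacting atom; each is one carbon away from C3.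

From the structures alone, what should that do? The forecaster reasoned that neither group would be conjugated with the triple bond. It expected each to exert only an inductive pull of like size and direction through the saturated carbon. The forecaster judged that the branching at the acetal carbon and weak contacts between oxygen and nitrogen would pull in opposite directions and largely cancel. The two barriers should then come out about the same, and any residual difference should slightly favour the less branched acetoxymethyl member.

Here the level is ωB97M-V/def2-TZVP//B3LYP-D3(BJ)/def2-SVP in the gas phase, energies are told in electronic energy and a barrier is measured from the separated molecules, save where something else is named. The blind forecast that the two barriers would come out about the same does not hold: the barrier in electronic energy above the separated molecules at ωB97M-V/def2-TZVP//B3LYP-D3(BJ)/def2-SVP in the gas phase for the acetoxymethyl member, 1.0 kcal/mol, is lower than that for the 1,3-dioxolan-2-yl member, 2.9 kcal/mol. The blind forecast of 0.5 kcal/mol for the gap between the two barriers in electronic energy above the separated molecules at ωB97M-V/def2-TZVP//B3LYP-D3(BJ)/def2-SVP in the gas phase came out 1.4 kcal/mol too small. From one member to the other, the barrier in electronic energy above the separated molecules at ωB97M-V/def2-TZVP//B3LYP-D3(BJ)/def2-SVP in the gas phase of the 1,3-dioxolan-2-yl member lies 1.9 kcal/mol above that of the acetoxymethyl member.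

Now look at each transition state, bond by bond. The methylene stands on C3. The bond to ask about next is C6-C3, the new bond at that carbon. C6-C3 at the transition state of the acetoxymethyl member, 2.49 Å, is shorter than that bond at the transition state of the 1,3-dioxolan-2-yl member, 2.62 Å. Then comes C9-C4, the new bond at the terminal carbon. Here C9-C4 at the transition state of the acetoxymethyl member, 2.47 Å, is longer than that bond at the transition state of the 1,3-dioxolan-2-yl member, 2.39 Å. Inside one member at a time, C9-C4 at the transition state of the 1,3-dioxolan-2-yl member, 2.39 Å, is shorter than C6-C3, 2.62 Å. In the other, C9-C4 at the transition state of the acetoxymethyl member, 2.47 Å, and C6-C3, 2.49 Å, are about the same.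

Lengths are one measure of the new bonds. By bond order is meant the Wiberg bond order in the IAO basis, at B3LYP-D3(BJ)/def2-SVP. Set side by side, the two members are about the same in the share of its change in bond order that C9-C4 has made and the share of its change in bond order that C6-C3 has made, all at the transition state. Member by member, at the transition state of the 1,3-dioxolan-2-yl member, C9-C4 and C6-C3 are about equally far along, and at the transition state of the acetoxymethyl member, C6-C3 and C9-C4 are about equally far along. The transition state is early in both members.

Where does the step end? The reaction energy in electronic energy between the separate, relaxed molecules of the two sides at ωB97M-V/def2-TZVP//B3LYP-D3(BJ)/def2-SVP in the gas phase for the acetoxymethyl member, -86.3 kcal/mol, and that for the 1,3-dioxolan-2-yl member, -86.6 kcal/mol, are about the same. One more comparison of the barriers belongs here. The barrier in electronic energy above the separated molecules at B3LYP-D3(BJ)/def2-SVP in the gas phase for the 1,3-dioxolan-2-yl member, -0.4 kcal/mol, is higher than that for the acetoxymethyl member, -3.0 kcal/mol.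

Does the C9-C4 distance at the transition state go along with the barrier here?

In this pair the lower barrier in electronic energy above the separated molecules at ωB97M-V/def2-TZVP//B3LYP-D3(BJ)/def2-SVP in the gas phase goes with the longer C9-C4 distance at the transition state.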